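Up on the board goes all the forecaster had to look at: `O=C([c:4]1ccc[c:7](NS(=O)(C(C)C)=O)[cH:1]1)NCc1ccccc1.[CH3:3]>>N(Cc1ccccc1)C(=O)[C:4]1C=CC=[C:7](NS(=O)(=O)C(C)C)[C@H:1]1[CH3:3]`. In kind, the step is an attack of a small carbon radical on a carbon of a six-membered aromatic ring.

The forecaster thought of the methyl radical as small and quite reactive. It reasoned that nothing would break except the aromatic pi system. The forecaster argued that the electronic barrier should stay down, though the ring would have to sacrifice part of that pi system. It reasoned that attack at C1 would put the unpaired spin on C4, on C7 and on the carbon para to C1. The forecaster thought the amide carbonyl on C4 could delocalize that spin. It also thought the sulfonamide nitrogen on C7 could donate its lone pair, though the sulfonyl group should weaken that effect. The forecaster judged that these two groups would bring the enthalpic barrier below that of a plain benzene ring. It assumed that the substituents flanking C1 would cost only a minor penalty, since the methyl radical was small. The forecaster reasoned that joining two species into one would add an entropy term to reach the free energy barrier. It pictured a long C1-C3 at the saddle. The forecaster expected the stabilizing substituents to stretch that bond very slightly.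

Before any energy goes on the board, a word on the calculation: the zero is the separate molecules, with gas-phase free energy (298 K and 1 atm, low modes after Grimme). OrbMol v2 (a neural network potential) yielded both geometries and energies.

We ask how high the step stands, and the calculation yields a barrier that comes to 15.5 kcal/mol. The blind forecast of 15.5 kcal/mol for the barrier came out right to the printed digit. Next on the board goes a -7.2 kcal/mol reaction energy between the separated, relaxed molecules of the two sides. The path was followed from one starting conformer.

Now the geometry, beginning with the two ring bonds at C1. We write down C4-C1 measuring 1.39 Å at the reactant end of the path and C7-C1 measuring 1.39 Å at the path's reactant end. Then come C4-C1 measuring 1.41 Å at the transition state and C7-C1 measuring 1.41 Å at the saddle. Then we have C4-C1 at 1.50 Å at the path's end and C7-C1 measuring 1.50 Å at the product end of the path. Beside them stands the new bond, with C1-C3 measuring 1.55 Å at the path's product end. Our remaining question is the new bond at the saddle point, and the computed structure has C1-C3 of length 2.22 Å at the saddle. The forecast of 2.29 Å for C1-C3 ended up 0.07 Å too long. The potential imitates ωB97M-V with def2-TZVPD. A correction fitted to DFT on like steps raised the energy of the separated reactants by four tenths of a kcal/mol.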